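`[CH:9]#[N+:8][NH-:5].CC[C:6](C)=[CH2:1]>>CC[C@:6]1(C)[CH:9]=[N:8][NH:5][CH2:1]1`

`[CH:9]#[N+:8][NH-:5].CC(=O)N(C)[C:6](C)=[CH2:1]>>CC(=O)N(C)[C@:6]1(C)[CH:9]=[N:8][NH:5][CH2:1]1`

The two reactions drawn here belong to one class: read from left to right, each is a 1,3-dipolar cycloaddition of a nitrile imine to an alkene.

What stays the same in both reactions is the nitrile imine and the reacting end of the alkene. In the nitrile imine, C9 carries one hydrogen and is triple-bonded to N8, which has a formal positive charge; N8 is singly bonded to N5, which has one hydrogen and a formal negative charge. The alkene has a terminal methylene carbon, C1, double-bonded to C6, and C6 carries a methyl group in both the ethyl member and the acetyl(methyl)amino member. Two bonds form, C9-C6 and N5-C1. Every pair of atoms bonded in the reactants stays bonded in the product. C6-C1 drops to a single bond, and C9-N8, drawn triple, ends up drawn double. The one change is the remaining substituent on C6, an atom that gains a bond: the ethyl member has an ethyl group there, and the acetyl(methyl)amino member has an amide nitrogen there, carrying a methyl and an acetyl group. Each product is a neutral five-membered ring of C6, C9, N8, N5 and C1, with a double bond between C9 and N8, a hydrogen on N5, and the methyl and the varied group on C6.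

The zero of both barriers is the separated molecules; at 1.0 kcal/mol or less a gap counts as too close to call; the kind of energy and the medium stay the same throughout: electronic energy, in the gas phase; both levels are asked on one set of geometries, optimised at B3LYP-D3(BJ)/def2-SVP.

At B3LYP-D3(BJ)/def2-SVP, the ethyl member has a barrier of 8.2 kcal/mol and the acetyl(methyl)amino member one of 9.5 kcal/mol; between the two lies a gap of 1.3 kcal/mol, the ethyl member being the lower.

The ethyl member comes to a barrier of 11.6 kcal/mol at ωB97M-V/def2-TZVP, the acetyl(methyl)amino member to one of 12.9 kcal/mol: the ethyl member has the lower one, by 1.3 kcal/mol.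

Set against B3LYP-D3(BJ)/def2-SVP, ωB97M-V/def2-TZVP moves the ethyl member's barrier by +3.4 kcal/mol and the acetyl(methyl)amino member's by +3.4 kcal/mol: taken as the acetyl(methyl)amino member's barrier less the ethyl member's, the gap is +1.3 kcal/mol before the change and after, no move to the tenth.

Across 52 counted pairs of 65 reactions in this class, a single barrier moves by a median of 3.6 kcal/mol, the gap of a pair by a median of 0.2 kcal/mol, signs left aside; eight of ten gaps keep within 0.4 kcal/mol; among the 33 pairs with a called gap at B3LYP-D3(BJ)/def2-SVP the order is the same at ωB97M-V/def2-TZVP for 32, the other way round for none and too close to call for 1; this pair is among those counted.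

Turning to a further pair of the class, what the gap is at B3LYP-D3(BJ)/def2-SVP serves as the estimate at ωB97M-V/def2-TZVP, and 0.4 kcal/mol is what eight of ten keep within; the barriers themselves move at least twice as far: 3.6 kcal/mol in the median against 0.2 kcal/mol; these numbers leave aside how near either level comes to the truth.

With 0.0 kcal/mol, the move of this pair's gap lies within the 0.4 kcal/mol that eight of ten keep; the ethyl member has the lower barrier at B3LYP-D3(BJ)/def2-SVP and at ωB97M-V/def2-TZVP alike: the order holds.

How often such an estimate holds was counted on some computed cases of the class; for further cases it may hold less often.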